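Bonds to make in `CC(C)/[CH:5]=[S+:1]/[O-:3].FC(F)(F)[C:6]#[CH:9]>>CC(C)[C@H:5]1[S:1][O:3][CH:9]=[C:6]1C(F)(F)F`: C5-C6 and O3-C9. C5-S1 drops to a single bond, and C6-C9 goes from the triple bond of the alkyne to the double bond of the product ring. Reading the product as drawn, C5, S1, O3, C9 and C6 make up a five-membered ring, so a ring closes with two new bonds, and each end of the alkyne picks up a new partner: C5 goes to C6, O3 goes to C9. The trifluoromethyl group of the alkyne stays on C6, and C9 keeps its hydrogen.

Now the one change. The isopropyl partner is `CC(C)/[CH:5]=[S+:1]/[O-:3]`. The second reaction keeps the alkyne `[CH:9]#[C:6]C(F)(F)F` and puts a 3-(trifluoromethyl)phenyl group in place of the isopropyl group, giving `[O-:3]/[S+:1]=[CH:5]/c1cccc(C(F)(F)F)c1`. The group is attached at C5, an atom that gains a bond, and C5 is also one end of C5-S1. The other new bond, O3-C9, touches neither C5 nor the group; from C5, O3 is reached only through S1.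

Open questions for myself. What does this swap do to the barrier? At the transition state, what happens to C5-C6, the new bond on the substituted carbon? Does O3-C9, away from the group, respond at all? And where does each reaction end up?

Energies next: energies are given in electronic energy at ωB97M-V/def2-TZVP//B3LYP-D3(BJ)/def2-SVP in the gas phase, unless something else is named, and a barrier is counted from the separated molecules. For the swap on C5, going from the isopropyl member to the 3-(trifluoromethyl)phenyl member lowers the barrier in electronic energy above the separated molecules at ωB97M-V/def2-TZVP//B3LYP-D3(BJ)/def2-SVP in the gas phase by 1.6 kcal/mol, from 16.2 kcal/mol to 14.6 kcal/mol.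

Now the two transition states, bond by bond: C5-C6, then O3-C9. Both go on one scale, where bond orders are Wiberg bond orders in the IAO basis, at B3LYP-D3(BJ)/def2-SVP. How do the two members compare at the saddle point? Side by side in the calculation, the two members are about the same in the C5-C6 distance, the O3-C9 distance, the mean share of their change in bond order that the two forming bonds have made and the synchronicity, all at the transition state.

Within each member, how do the two new bonds stand against each other? For the isopropyl partner's reaction, O3-C9 and C5-C6 are about equally far along at the transition state of the isopropyl member. Asked of the other reaction, O3-C9 and C5-C6 are about equally far along at the transition state of the 3-(trifluoromethyl)phenyl member. And where on the path do these saddle points sit? Computed, the transition state is early in both members.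

Where the step ends: the five-membered ring, with C5 now bonded to its group, to C6 and to S1. In the calculation, the reaction energy in electronic energy between the separate, relaxed molecules of the two sides at ωB97M-V/def2-TZVP//B3LYP-D3(BJ)/def2-SVP in the gas phase for the isopropyl member, -61.2 kcal/mol, is lower than that for the 3-(trifluoromethyl)phenyl member, -60.0 kcal/mol.

To close the notes, a second pair of barriers for these two members: the barrier in electronic energy above the separated molecules at B3LYP-D3(BJ)/def2-SVP in the gas phase for the isopropyl member, 5.0 kcal/mol, and that for the 3-(trifluoromethyl)phenyl member, 4.5 kcal/mol, are about the same.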